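Start with what the drawing shows: `C=C[C:9]#[N+:6][O-:2].C[N:4]=[CH2:5]>>C=C[C:9]1=[N:6][O:2][CH2:5][N:4]1C`. On the left, C9 carries a vinyl group and is joined by a triple bond to N6. N6 bears the formal positive charge and O2 the formal negative charge. In the other molecule, N4 carries a methyl group, and C5, its double-bonded neighbour, is a methylene end with two hydrogens. Two bonds have to form, C9-N4 and O2-C5, and N4-C5 drops to a single bond. C9-N6 is drawn triple on the left and double on the right. The step drawn here, read from left to right, is a 1,3-dipolar cycloaddition of a nitrile oxide to an imine.

A careful reader asks three things of this step. How high is its barrier? Above which starting point is that height counted? And does the figure survive a new method on the same structures? A height has to come with its terms, and these are the terms of what comes next: the level is ωB97M-V/def2-TZVP//B3LYP-D3(BJ)/def2-SVP in the gas phase, the energies are given in electronic energy and a barrier is counted from the separated molecules, unless something else is named.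

For this step the calculation finds a barrier that comes to 9.8 kcal/mol above the separated molecules, in electronic energy at ωB97M-V/def2-TZVP//B3LYP-D3(BJ)/def2-SVP in the gas phase. Is that the whole answer? The separated molecules are one possible zero. The two partners also form a complex at the reactant end of the path, and that minimum is a starting point of its own. The same saddle point, seen from there, has a barrier that comes to 15.4 kcal/mol above the complex of the two partners, in electronic energy at ωB97M-V/def2-TZVP//B3LYP-D3(BJ)/def2-SVP in the gas phase. How far apart do the two zeros lie? Counted from the complex of the two partners the barrier in electronic energy at B3LYP-D3(BJ)/def2-SVP in the gas phase is 7.6 kcal/mol higher than counted from the separated molecules. Keep basis-set superposition in mind: with a double-zeta basis, partners that sit close use each other's basis functions, so the complex and the saddle point both come out a few kcal/mol too low relative to the separated molecules.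

The next test leaves the structures alone and asks whether the height depends on the method applied to them. Level after level on the same structures (the saddle point and the minima on both sides, from B3LYP-D3(BJ)/def2-SVP), the barrier in electronic energy above the separated molecules in the gas phase reads 5.5 kcal/mol at B3LYP-D3(BJ)/def2-SVP, 4.9 kcal/mol at B3LYP-D3(BJ)/6-31G(d), 5.9 kcal/mol at PBE0-D3(BJ)/def2-SVP, 10.1 kcal/mol at ωB97X-D/6-311+G(d,p) and 9.8 kcal/mol at ωB97M-V/def2-TZVP. Each of these values can be held against the value at the level of the geometry. Only the basis set differs in the first comparison: in electronic energy in the gas phase, the change from B3LYP-D3(BJ)/def2-SVP to B3LYP-D3(BJ)/6-31G(d)//B3LYP-D3(BJ)/def2-SVP moves the barrier, counted from the separated molecules, by 0.6 kcal/mol: the two values count as about the same. The functional differs in the second: in electronic energy in the gas phase, the change from B3LYP-D3(BJ)/def2-SVP to PBE0-D3(BJ)/def2-SVP//B3LYP-D3(BJ)/def2-SVP moves the barrier, counted from the separated molecules, by 0.4 kcal/mol: the two values count as about the same. Both differ in the third: in electronic energy in the gas phase, the change from B3LYP-D3(BJ)/def2-SVP to ωB97X-D/6-311+G(d,p)//B3LYP-D3(BJ)/def2-SVP raises the barrier, counted from the separated molecules, by 4.6 kcal/mol.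

What remains is the surroundings, since so far the molecules have stood alone. Two solvents, each under two continuum models, put that to the test. For the first solvent, at B3LYP-D3(BJ)/def2-SVP, in electronic energy, a conductor-like polarizable continuum model of acetonitrile in place of the gas phase raises the barrier, counted from the separated molecules, by 1.8 kcal/mol, and at B3LYP-D3(BJ)/def2-SVP, in electronic energy, the SMD (solvation model based on density) continuum model of acetonitrile in place of the gas phase raises the barrier, counted from the separated molecules, by 1.3 kcal/mol. For the second, at B3LYP-D3(BJ)/def2-SVP, in electronic energy, a conductor-like polarizable continuum model of toluene in place of the gas phase moves the barrier, counted from the separated molecules, by 1.0 kcal/mol: the two values count as about the same, and at B3LYP-D3(BJ)/def2-SVP, in electronic energy, the SMD (solvation model based on density) continuum model of toluene in place of the gas phase moves the barrier, counted from the separated molecules, by 0.7 kcal/mol: the two values count as about the same.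

Where does the climb lead? It leads to the five-membered ring of `C=C[C:9]1=[N:6][O:2][CH2:5][N:4]1C`, with the vinyl group still on C9 and the methyl group still on N4. The path shows a -39.1 kcal/mol reaction energy between the minima at the two ends of the path, in electronic energy at ωB97M-V/def2-TZVP//B3LYP-D3(BJ)/def2-SVP in the gas phase. The same path has a -30.8 kcal/mol reaction energy between the minima at the two ends of the path, in electronic energy at B3LYP-D3(BJ)/def2-SVP in the gas phase.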